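`C[N+:6]([CH-:3][C:9](C1CCC1)=[CH2:7])=[CH2:2]>>C[N:6]1[CH:3]=[C:9](C2CCC2)[CH2:7][CH2:2]1`

`C[N+:6]([CH-:3][C:9](F)=[CH2:7])=[CH2:2]>>C[N:6]1[CH:3]=[C:9](F)[CH2:7][CH2:2]1`

Read from left to right, both reactions drawn here are of one class: each is a 1,5-electrocyclisation of a C-vinyl azomethine ylide.

The cyclobutyl member and the fluoro member share one reacting chain of five atoms: C2, N6, C3, C9 and C7. In each open-chain reactant, N6 carries a positive formal charge, a methyl group and a double bond to the methylene carbon C2; C3 carries the negative formal charge and joins N6 to C9; and C9 is double-bonded to the methylene carbon C7. The two ends of the chain close on each other: C2-C7 forms, the one new bond of the drawing, and no bond breaks. N6-C2 drops to a single bond, C9-C7 drops to a single bond, and C3-C9 rises to a double bond, and the formal charges are gone. The one group that is changed stands on C9: a cyclobutyl ring, bound through one of its carbons, in the cyclobutyl member, and a fluorine atom in the fluoro member. C9 is neither end of the new bond; it sits next to C7, which is one end. Each product is a neutral five-membered ring of N6, C3, C9, C7 and C2, with the methyl group on N6 and the changed group on C9, an atom of the ring double bond C3-C9.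

The zero of both barriers is the reactant at its lowest located minimum; two barriers that lie 1.0 kcal/mol or less apart count as too close to call; both media use one set of geometries, optimised in the gas phase; the barriers are given in electronic energy, all of them at B3LYP-D3(BJ)/def2-SVP. In the gas phase, the cyclobutyl member has a barrier of 10.3 kcal/mol and the fluoro member one of 12.8 kcal/mol; the cyclobutyl member's is the lower by 2.5 kcal/mol. The barriers in a conductor-like polarizable continuum model of toluene are 10.6 kcal/mol for the cyclobutyl member and 13.2 kcal/mol for the fluoro member; the cyclobutyl member's is the lower by 2.6 kcal/mol. The change from the gas phase to the conductor-like model of toluene moves the cyclobutyl member's barrier by +0.3 kcal/mol and the fluoro member's by +0.4 kcal/mol; the gap, the fluoro member's barrier less the cyclobutyl member's, goes from +2.5 kcal/mol to +2.6 kcal/mol: a move of 0.1 kcal/mol. With 123 pairs of 79 reactions of this class counted, a barrier's move has a median size of 0.1 kcal/mol, a gap's move one of 0.1 kcal/mol, and eight of ten gaps move by no more than 0.5 kcal/mol; where the gap is called in the gas phase, in 61 pairs, the order holds in the conductor-like model of toluene in 52, turns in none and is too close to call in 9; this pair is among those counted. For a further pair of this class, what the gap is in the gas phase serves as the estimate in the conductor-like model of toluene, and eight of ten stay within 0.5 kcal/mol of that; a barrier by itself moves by 0.1 kcal/mol in the median, no further than a gap (0.1 kcal/mol); none of these numbers says how accurate the continuum model is. With 0.1 kcal/mol, the move of this pair's gap lies within the allowance of 0.5 kcal/mol; the pair's order holds: the cyclobutyl member has the lower barrier in the gas phase and in the conductor-like model of toluene.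

How often such an estimate holds was counted on some computed cases of the class; for further cases it may hold less often.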